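In `C[C:5](C)=[C:3](O)[CH3:4].C[C:6](C)=[CH2:2]>>C[C:6](C)([CH3:2])[C:5](C)(C)[C:3](O)=[CH2:4]`, the bonds to be made are C2-H4 and C5-C6, and the bond to be broken is C4-H4. In this step a carbon-carbon bond forms, a carbon-hydrogen bond forms, a carbon-hydrogen bond breaks, a carbon-carbon single bond becomes a double bond and two carbon-carbon double bonds become single bonds; the steps of its class, steps that start from two molecules, taken from a public data set and computed anew, all share this pattern of bonds between the same elements. For the class it counts which bonds change and which of them share an atom, nothing else in the molecules; no member has more than 10 non-hydrogen atoms. The first reactant, `C[C:5](C)=[C:3]([CH3:4])O`, is an enol without a ring and without a formal charge. Its C3 bears the hydroxyl group and the methyl carbon C4, and a double bond links C3 to C5, which carries two methyl groups. H4 is one of the three hydrogens on C4. The second reactant, `[CH2:2]=[C:6](C)C`, is an alkene, likewise open-chain and neutral. Its C2 is a methylene end with two hydrogens, and a double bond links C2 to C6, which also carries two methyl groups. The new bonds both end on the alkene: C2 takes up H4, and C6 is joined to C5. C3 takes part only through its two bonds to carbon: C3-C4 rises to a double bond and C5-C3 drops to a single bond. C6-C2 drops to a single bond. At the saddle point the reacting atoms form a ring of six atoms: C2, C6, C5, C3, C4 and H4. New in the product, `[CH2:4]=[C:3](O)[C:5](C)(C)[C:6](C)(C)[CH3:2]`, are a methylene end at C4, doubly bonded to the hydroxyl-bearing C3; a methyl group at C2, which now holds the former H4; and a bond between two neighbouring carbons, C5 and C6, each of which keeps its two original methyl groups. Counted from the separated molecules: electronic energies, gas phase, geometries from B3LYP-D3(BJ)/def2-SVP throughout. The barrier of this step: 38.4 kcal/mol at M06-2X/def2-TZVP; 39.7 kcal/mol at ωB97M-V/def2-TZVP; the move, +1.3 kcal/mol. The 41 steps of its class computed alike show +1.1 kcal/mol in the median for that change, eight of ten between +0.5 kcal/mol and +1.5 kcal/mol: this step lies inside that span. The barrier at ωB97M-V/def2-TZVP of a next step computed alike is estimated by its barrier at M06-2X/def2-TZVP with the class's median added, give or take 0.6 kcal/mol: of the steps counted, eight of ten or more bear that out. Left as it stands, this step's 38.4 kcal/mol at M06-2X/def2-TZVP lies 1.3 kcal/mol from its barrier at ωB97M-V/def2-TZVP; with the median added the sum reads 39.5 kcal/mol and misses by 0.2 kcal/mol: within the allowance. The 41 steps counted include this step.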